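`CC(=O)[C:8]#[N+:7][O-:1].CCO[C:6]#[CH:3]`

Bonds to make on this step: C8-C6 and O1-C3, in `CC(=O)[C:8]#[N+:7][O-:1].CCO[C:6]#[CH:3]>>CCO[c:6]1[c:8](C(C)=O)[n:7][o:1][cH:3]1`. The step drawn here, read from left to right, is a 1,3-dipolar cycloaddition of a nitrile oxide to an alkyne.

Two molecules on the left, one on the right. The nitrile oxide is `CC(=O)[C:8]#[N+:7][O-:1]`: C8 carries an acetyl group and has a triple bond to N7. N7 bears the formal plus charge and O1 the formal minus charge. The alkyne is `[CH:3]#[C:6]OCC`, ethoxyacetylene, with its triple bond between C6 and C3. C6 carries the ethoxy group through its oxygen, and C3 is the terminal carbon, with one hydrogen. The product is `CCO[c:6]1[cH:3][o:1][n:7][c:8]1C(C)=O`, a neutral isoxazole, whose five-membered ring is O1, N7, C8, C6 and C3.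

Two bonds form. C8-C6 links the two substituted carbons, one from each molecule, which places the acetyl and ethoxy groups on adjacent ring atoms. O1-C3 links the oxygen end of the nitrile oxide to the terminal carbon of the alkyne, and the hydrogen on C3 ends up on the ring carbon bonded to O1. No bond is lost outright, and every atom of both reactants is in the product. What goes instead is multiplicity: C8-N7 and C6-C3 are each triple on the left and double in a Kekulé drawing of the ring. The formal charges on N7 and O1 are gone on the right.

In this class two molecules become one; the two reaction energies told here are taken between the separate, relaxed molecules of the two sides, as the product side's energy less the reactant side's; energies, geometries and harmonic frequencies alike come from B3LYP-D3(BJ)/def2-SVP, gas phase; each species counts as an ideal gas at 1 atm, 298.15 K. The correction of this step is +18.7 kcal/mol: its reaction energy is -85.2 kcal/mol in electronic energy and -66.5 kcal/mol in free energy. The entropy term alone comes to +15.4 kcal/mol: the product is one molecule where two moved and turned freely, and that motion is now vibration; zero-point energy and thermal enthalpy make up the other +3.3 kcal/mol of the correction. Leaving the class aside and counting all 22,021 computed steps in which two molecules become one, none larger than 28 non-hydrogen atoms, +18.1 kcal/mol is the median correction, and from +16.1 kcal/mol to +19.7 kcal/mol lie four in five; for a step whose class is not counted, that gives: electronic reaction energy plus 18.1 kcal/mol, margin 2.0 kcal/mol. The margin is too narrow for some kinds of joining, though, whose correction is only about 15 kcal/mol. Narrowed to this class (231 counted steps) the median correction is +18.6 kcal/mol and four in five fall between +17.1 kcal/mol and +20.4 kcal/mol; the step told here stands inside that range. The reaction energy in free energy of a further step of this class is estimated by its electronic reaction energy plus 18.6 kcal/mol, the margin being 1.8 kcal/mol (how far that range reaches from its median); it is the correction's spread that the margin measures: how accurate the reaction energy is at this level is another matter. The coarser rule, worked on this step, gives -67.1 kcal/mol where the calculation has -66.5 kcal/mol: 0.6 kcal/mol apart, inside the coarser rule's margin of 2.0 kcal/mol. With the class's median instead, -85.2 kcal/mol plus 18.6 kcal/mol makes -66.6 kcal/mol, 0.1 kcal/mol away from the computed -66.5 kcal/mol, inside the class's margin of 1.8 kcal/mol; on this step the class's rule is the closer of the two.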